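What sits on the reacting atoms? The step as drawn is `COC(=O)C[NH2+:8][BH3-:6].C[C:5](CF)=[O:9]>>COC(=O)C[NH:8][BH2:6].C[C@H:5](CF)[OH:9]`. N8 carries a formal positive charge, two hydrogens, one of them H8, and a methylene group that bears the methyl ester group. B6, bonded to N8, carries a formal negative charge and three hydrogens, one of them H6. In the second molecule, C5 carries a methyl group, a fluoromethyl group and O9, joined to it by a double bond. Across the arrow, H8-N8 and B6-H6 break, H8-O9 and H6-C5 form, and C5-O9 drops to a single bond.

As drawn, from left to right, this step is a transfer of two hydrogens from an amine borane to a carbonyl group.

None of this tells how high the saddle point stands, and a sceptic wants to know what that height rests on. The saddle point and the minima on both sides were optimised at B3LYP-D3(BJ)/def2-SVP in gas phase; each further level is a single point on those geometries. How high is the saddle point at the geometry's own level? Does the starting point matter? What do the further levels give for this same saddle point?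

Energies are given in electronic energy at B3LYP-D3(BJ)/def2-SVP in the gas phase and a barrier is counted from the separated molecules, unless something else is named. For the height of the saddle point, the calculation finds a barrier of 0.1 kcal/mol at B3LYP-D3(BJ)/def2-SVP in the gas phase, in electronic energy, above the separated molecules. Now the starting point: once the two partners lie together as a complex, the climb comes out as a barrier of 13.6 kcal/mol at B3LYP-D3(BJ)/def2-SVP in the gas phase, in electronic energy, above the complex of the two partners. Counted from the complex of the two partners the barrier in electronic energy at B3LYP-D3(BJ)/def2-SVP in the gas phase is 13.5 kcal/mol higher than counted from the separated molecules. The depth of the complex is no sharp number here: in a double-zeta basis close partners borrow each other's basis functions, and that lowers both the complex and the transition state by a few kcal/mol against the separated molecules.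

What, then, of the further levels? One of them leaves the dispersion term out and keeps the basis set, and it gives a barrier of 5.9 kcal/mol at B3LYP/def2-SVP//B3LYP-D3(BJ)/def2-SVP in the gas phase, in electronic energy, above the separated molecules. The other has the dispersion term with another basis set, and with it comes a barrier of 2.8 kcal/mol at B3LYP-D3(BJ)/6-31G(d)//B3LYP-D3(BJ)/def2-SVP in the gas phase, in electronic energy, above the separated molecules.

And the two sides of the step, apart from the saddle point? The geometry's own level yields a -19.6 kcal/mol reaction energy at B3LYP-D3(BJ)/def2-SVP in the gas phase, in electronic energy, between the separate, relaxed molecules of the two sides. The two further levels give, in the same order, a -20.1 kcal/mol reaction energy at B3LYP/def2-SVP//B3LYP-D3(BJ)/def2-SVP in the gas phase, in electronic energy, between the separate, relaxed molecules of the two sides and a -17.6 kcal/mol reaction energy at B3LYP-D3(BJ)/6-31G(d)//B3LYP-D3(BJ)/def2-SVP in the gas phase, in electronic energy, between the separate, relaxed molecules of the two sides.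

How large is each shift against the geometry's own level? Take the dispersion term to begin with: at B3LYP-D3(BJ)/def2-SVP, in electronic energy, the D3(BJ) dispersion term lowers the barrier, counted from the separated molecules, by 5.8 kcal/mol. The basis set remains to be asked about. Set against B3LYP-D3(BJ)/def2-SVP, B3LYP-D3(BJ)/6-31G(d)//B3LYP-D3(BJ)/def2-SVP raises the barrier, counted from the separated molecules, by 2.7 kcal/mol; both barriers are in electronic energy in the gas phase.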